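On seeing `[H]/[N:1]=[C:4](\N)[C:6](C)=[C:7](C)C`, the forecaster reasoned that four atoms in a row, N1, C4, C6 and C7, would close on themselves as a four-electron ring closure. What can be read off the drawing is this. N1 is doubly bonded to C4, C4 carries an amino group and is singly bonded to C6, and C6 is doubly bonded to C7. C6 bears one methyl group and C7 bears two. In the product `C[C:6]1=[C:4](N)[NH:1][C:7]1(C)C` the ends are joined: C7-N1 forms, and a ring of four atoms results. C6-C7 drops to a single bond. C4-N1 drops to a single bond. C4-C6 rises to a double bond.

What did the forecaster make of the cost? The forecaster reasoned that the end groups would have to twist as N1 and C7 approach, and that this twisting should cost conjugation. It thought that the amino group on C4 would neither help nor hurt the closure. It reasoned that the two methyl groups on C7 should add somewhat to the barrier. The forecaster argued that closing an open chain of this kind into a small ring should be costly, and that neither the nitrogen nor the methyl groups would relieve this. From the same reasoning the forecaster expected the product to lie above the reactant in energy. The forecaster concluded that the transition state should therefore be late. It pictured the new bond as advanced at that point, but expected it to be still stretched beyond an ordinary single bond.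

What has to be known to test any of this? To begin with, the geometry of the saddle point. The calculation gives C7-N1 measuring 2.08 Å at the transition state, to be set beside C7-N1 measuring 1.52 Å at the product end of the path.

How far along are the bonds themselves? A convention is needed here: bond orders are Wiberg bond orders in the IAO basis and charges are IAO charges, at B3LYP-D3(BJ)/def2-SVP. The calculation finds C7-N1 with a bond order of 0.49 at the transition state, and C7-N1 stands at 50% of its change in bond order. Around the ring it gives C6-C7 with a bond order of 1.25, C4-C6 with a bond order of 1.37 and C4-N1 with a bond order of 1.37. On the course of the changes, along the path the bonds change in one stage.

Does charge build up at the two ends? The calculation gives C7 with a charge of 0.05 e at the reactant end of the path and N1 with a charge of -0.52 e. At the saddle point it gives C7 with a charge of 0.20 e at the transition state and N1 with a charge of -0.50 e.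

Now the energies, which need their convention stated: what follows is electronic energy at ωB97M-V/def2-TZVP on geometries from B3LYP-D3(BJ)/def2-SVP in the gas phase wherever nothing else is named, with each barrier counted from the minimum at the reactant end of the path. How high is the climb, and does the answer depend on the method? According to the calculation, the same saddle point gives a barrier in electronic energy above the minimum at the reactant end of the path in the gas phase of 43.4 kcal/mol at B3LYP-D3(BJ)/def2-SVP, 46.3 kcal/mol at M06-2X/def2-TZVP and 44.4 kcal/mol at ωB97M-V/def2-TZVP. Where does the ring end up relative to the open chain? The calculation gives a reaction energy of 14.1 kcal/mol in electronic energy between the minima at the two ends of the path at ωB97M-V/def2-TZVP//B3LYP-D3(BJ)/def2-SVP in the gas phase.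

That leaves the three guesses to be taken one at a time. On the height of the climb, the blind forecast of 43.0 kcal/mol for the barrier in electronic energy above the minimum at the reactant end of the path at ωB97M-V/def2-TZVP//B3LYP-D3(BJ)/def2-SVP in the gas phase came out 1.4 kcal/mol too low, which counts as a hit. On the length of the new bond, the blind forecast of 2.05 Å for C7-N1 at the transition state came out 0.03 Å too short, which counts as a hit. On the place of the saddle point along the path, the blind forecast that the transition state would be late does not hold: the transition state is central.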